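The two partners can be read straight from the drawing. In the furan `Br[c:5]1[cH:1][cH:4][cH:8]o1`, a bromine sits on C5, the ring carbon next to the oxygen, and the other carbon next to the oxygen, C8, carries only a hydrogen. In the alkene `[CH2:6]=[C:9](F)C(=O)OC`, C9 carries both the fluorine and the ester group, and C6 is a bare methylene end. The fork lies in how the two ends pair up. On the meta paths, C5-C6 and C8-C9 form; on the ortho paths, C5-C9 and C8-C6 form. In every case two bonds form, and the reacting atoms make a ring of six atoms at the transition state. In the same step C1-C4 rises to a double bond, while C5-C1 and C4-C8 drop to single bonds, as does the old alkene bond. Each pairing then goes by two names, endo and exo. The endo meta path leads to `COC(=O)[C@@]1(F)C[C@@]2(Br)C=C[C@@H]1O2`, the exo ortho path to `COC(=O)[C@]1(F)C[C@H]2C=C[C@]1(Br)O2`, the exo meta path to `COC(=O)[C@]1(F)C[C@@]2(Br)C=C[C@@H]1O2` and the endo ortho path to `COC(=O)[C@]1(F)C[C@@H]2C=C[C@@]1(Br)O2`.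

The forecaster reasoned that the bromine on C5 would donate lone-pair density into the furan and enlarge the diene's frontier orbital at C8. The forecaster thought that the ester and the fluorine on C9 would make C6 the more electron-poor end of the alkene. The forecaster argued that pairing C8 with C6 would give the best orbital match. The forecaster judged that both ortho paths would lie below both meta paths. The forecaster thought that an ester carbonyl over the developing diene would gain a small stabilizing interaction with the furan pi system. The forecaster expected that endo would lie below exo within each regiochemistry, by a smaller margin than the gap between ortho and meta.

What follows is electronic energy at ωB97M-V/def2-TZVP on geometries from B3LYP-D3(BJ)/def2-SVP in the gas phase wherever nothing else is named, with each barrier counted from the separated molecules. As for the four paths in sequence, the blind forecast that the barriers would rise in the order the endo ortho path, the exo ortho path, the endo meta path and the exo meta path stays open: the calculation does not settle it: in rising order of the barrier in electronic energy above the separated molecules at ωB97M-V/def2-TZVP//B3LYP-D3(BJ)/def2-SVP in the gas phase: the endo ortho path, 19.6 kcal/mol, and the endo meta path, 19.7 kcal/mol, and the exo ortho path, 19.7 kcal/mol, and the exo meta path, 19.8 kcal/mol, about the same. The calculation finds a range of 0.2 kcal/mol between the lowest and the highest value of the barrier in electronic energy above the separated molecules at ωB97M-V/def2-TZVP//B3LYP-D3(BJ)/def2-SVP in the gas phase in the series. Within the ortho pair, the barrier in electronic energy above the separated molecules at ωB97M-V/def2-TZVP//B3LYP-D3(BJ)/def2-SVP in the gas phase of the endo ortho path and that of the exo ortho path lie 0.1 kcal/mol apart, which counts as about the same. The endo ortho path and the exo ortho path lie too close to name a winner.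

The saddle points themselves come next. The charges are IAO charges and the bond orders are of Wiberg's kind, in the IAO basis, at B3LYP-D3(BJ)/def2-SVP. The transition state is central in all four paths. On the meta side, C5-C6 at the transition state of the endo meta path, 1.99 Å, is shorter than C8-C9, 2.27 Å, and C8-C9 at the transition state of the exo meta path, 2.32 Å, is longer than C5-C6, 1.98 Å. On the ortho side, C8-C6 at the transition state of the exo ortho path, 1.93 Å, is shorter than C5-C9, 2.43 Å, and C8-C6 at the transition state of the endo ortho path, 1.95 Å, is shorter than C5-C9, 2.36 Å. As for the progress of the new bonds, at the transition state of the exo ortho path, C8-C6 is further along than C5-C9, and at the transition state of the endo ortho path, C8-C6 is further along than C5-C9.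

Charges set the two pairings side by side. For the carbon that bears the bromine, in rising order of the charge on C5 at the transition state: the endo ortho path, 0.09 e, and the exo ortho path, 0.09 e, about the same; the endo meta path, 0.12 e, and the exo meta path, 0.13 e, about the same. The two alkene carbons carry a charge of -0.29 e on C6 at the transition state of the endo meta path and a charge of 0.20 e on C9. The same two carbons carry a charge of -0.29 e on C6 at the transition state of the endo ortho path and a charge of 0.19 e on C9.

Beyond the saddle points stand the four bicyclic adducts. The account of them opens with a reaction energy on the endo meta path of -16.9 kcal/mol in electronic energy between the separate, relaxed molecules of the two sides at ωB97M-V/def2-TZVP//B3LYP-D3(BJ)/def2-SVP in the gas phase. Next comes a reaction energy on the exo ortho path of -15.8 kcal/mol in electronic energy between the separate, relaxed molecules of the two sides at ωB97M-V/def2-TZVP//B3LYP-D3(BJ)/def2-SVP in the gas phase. The third adduct comes to a reaction energy on the exo meta path of -16.8 kcal/mol in electronic energy between the separate, relaxed molecules of the two sides at ωB97M-V/def2-TZVP//B3LYP-D3(BJ)/def2-SVP in the gas phase. The fourth has a reaction energy on the endo ortho path of -15.6 kcal/mol in electronic energy between the separate, relaxed molecules of the two sides at ωB97M-V/def2-TZVP//B3LYP-D3(BJ)/def2-SVP in the gas phase.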